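`F/[CH:2]=[CH:8]/[CH:7]=[CH2:5].CC(=O)/[CH:6]=[CH:1]/Cl`

One position changes in this series: the group on C2 of the diene. Five groups are tried there, fluoro, chloro, cyano, methyl and bromo, in `C=C/C=C/F`, `C=C/C=C/Cl`, `C=C/C=C/C#N`, `C=C/C=C/C` and `C=C/C=C/Br`. The partner stays `CC(=O)/[CH:6]=[CH:1]/Cl` throughout, with an acetyl group on C6 and a chlorine on C1. How high is the barrier for each group, and what else changes from member to member?

What do all five members share? The fluoro member can stand for the drawing: `F/[CH:2]=[CH:8]/[CH:7]=[CH2:5].CC(=O)/[CH:6]=[CH:1]/Cl>>CC(=O)[C@H:6]1[CH2:5][CH:7]=[CH:8][C@H:2](F)[C@@H:1]1Cl`. Two bonds form, C5-C6 and C2-C1, and they close a ring of six carbons. C7-C8 rises to a double bond. C5-C7 drops to a single bond, C8-C2 drops to a single bond, and C6-C1 drops to a single bond. None of the bonds breaks as drawn; the other four change order. At the transition state of each member the reacting atoms form a ring of six atoms.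

Where does the varied group sit relative to all this? It stands directly on a reacting atom. C2 is one of the two carbons at the ends of the diene, and it is the end that bonds to C1, the carbon with the chlorine. In the product, then, the varied group and the chlorine sit on neighbouring ring carbons. C5, the other end of the diene, carries hydrogens alone and bonds to C6, the carbon with the acetyl group.

How do the members group as drawn? The atom attached to C2 divides them. In the fluoro, chloro and bromo members that atom is a halogen. In the cyano and methyl members it is a carbon, triply bonded to nitrogen in the cyano group and bearing three hydrogens in the methyl group. All five share the ring size and the list of changing bonds.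

How high are the barriers? What follows is electronic energy at ωB97M-V/def2-TZVP on geometries from B3LYP-D3(BJ)/def2-SVP in the gas phase wherever nothing else is named, with each barrier counted from the separated molecules. For two of the halogen members, the barrier in electronic energy above the separated molecules at ωB97M-V/def2-TZVP//B3LYP-D3(BJ)/def2-SVP in the gas phase for the fluoro member, 17.5 kcal/mol, and that for the chloro member, 17.6 kcal/mol, are about the same. The third halogen member has a 17.5 kcal/mol barrier in electronic energy above the separated molecules at ωB97M-V/def2-TZVP//B3LYP-D3(BJ)/def2-SVP in the gas phase for the bromo member. Between the two groups attached through carbon, the barrier in electronic energy above the separated molecules at ωB97M-V/def2-TZVP//B3LYP-D3(BJ)/def2-SVP in the gas phase for the methyl member, 17.3 kcal/mol, is lower than that for the cyano member, 18.5 kcal/mol. Across the five members the calculation finds a range of 1.2 kcal/mol between the lowest and the highest value of the barrier in electronic energy above the separated molecules at ωB97M-V/def2-TZVP//B3LYP-D3(BJ)/def2-SVP in the gas phase in the series.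

What does each member release on closing the ring? The halogen series opens here with a reaction energy for the fluoro member of -47.7 kcal/mol in electronic energy between the separate, relaxed molecules of the two sides at ωB97M-V/def2-TZVP//B3LYP-D3(BJ)/def2-SVP in the gas phase. Next to it stands a reaction energy for the chloro member of -47.1 kcal/mol in electronic energy between the separate, relaxed molecules of the two sides at ωB97M-V/def2-TZVP//B3LYP-D3(BJ)/def2-SVP in the gas phase. Bromine on C2 brings a reaction energy for the bromo member of -48.2 kcal/mol in electronic energy between the separate, relaxed molecules of the two sides at ωB97M-V/def2-TZVP//B3LYP-D3(BJ)/def2-SVP in the gas phase. Turning to the groups attached through carbon, the calculation has a reaction energy for the methyl member of -45.9 kcal/mol in electronic energy between the separate, relaxed molecules of the two sides at ωB97M-V/def2-TZVP//B3LYP-D3(BJ)/def2-SVP in the gas phase. The last group on C2 comes with a reaction energy for the cyano member of -43.5 kcal/mol in electronic energy between the separate, relaxed molecules of the two sides at ωB97M-V/def2-TZVP//B3LYP-D3(BJ)/def2-SVP in the gas phase.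

How far have the new bonds come at the top of the barrier? Bond orders are Wiberg bond orders in the IAO basis, at B3LYP-D3(BJ)/def2-SVP. On average the two forming bonds stand at 35% of their change in bond order at the transition state of the fluoro member, and on average the two forming bonds stand at 35% of their change in bond order at the transition state of the methyl member. On average the two forming bonds stand at 36% of their change in bond order at the transition state of the chloro member, and on average the two forming bonds stand at 36% of their change in bond order at the transition state of the bromo member. On average the two forming bonds stand at 37% of their change in bond order at the transition state of the cyano member. The transition state is early in all five members.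

How evenly do the two new bonds share that progress? Bond by bond, C5-C6 stands at 31% of its change in bond order at the transition state of the fluoro member, and C2-C1 stands at 40% of its change in bond order. C5-C6 stands at 37% of its change in bond order at the transition state of the cyano member, and C2-C1 stands at 37% of its change in bond order. One number per member condenses this comparison. The halogen members show a synchronicity of 0.87 at the transition state of the fluoro member, a synchronicity of 0.91 at the transition state of the chloro member and a synchronicity of 0.91 at the transition state of the bromo member. The two groups attached through carbon show a synchronicity of 0.85 at the transition state of the methyl member and a synchronicity of 1.00 at the transition state of the cyano member.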